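`CC(C)/[CH:9]=[S+:5]/[O-:4].CN(C)C(=O)[C:2]#[CH:8]`

The ring to watch has five atoms at the saddle point, C9, S5, O4, C8 and C2, and the scheme that holds them is this: `CC(C)/[CH:9]=[S+:5]/[O-:4].CN(C)C(=O)[C:2]#[CH:8]>>CC(C)[C@H:9]1[S:5][O:4][CH:8]=[C:2]1C(=O)N(C)C`. As drawn, from left to right, this step is a 1,3-dipolar cycloaddition of a sulfine (a thiocarbonyl oxide) to an alkyne.

I read a scheme like this the way I read any route: one partner at a time, then the atoms that end up joined. The sulfine is `CC(C)/[CH:9]=[S+:5]/[O-:4]`. Reading along it from the left, an isopropyl group hangs on C9, which also carries one hydrogen. C9 is drawn with a double bond to S5, and S5 carries the formal plus charge. O4 is bonded to S5 by a single bond, carries the formal minus charge and has no other partner. The chain C9, S5, O4 is therefore the working end of this molecule.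

The alkyne is `CN(C)C(=O)[C:2]#[CH:8]`. Its triple bond runs between C2 and C8. C8 is the terminal carbon and carries a hydrogen. C2 carries the carbonyl carbon of a dimethylamide group, so the amide stands right next to a reacting atom. The amide nitrogen holds the two methyl groups.

The product is `CC(C)[C@H:9]1[S:5][O:4][CH:8]=[C:2]1C(=O)N(C)C`. Two bonds form. C9-C2 forms, joining the carbon with the isopropyl group to the carbon with the amide. O4-C8 forms, joining the oxygen to the carbon with the hydrogen. Going around the drawn product, the ring runs from C9 to S5, from S5 to O4, from O4 to C8, from C8 to C2 and from C2 back to C9, five atoms in all.

C9-S5 drops to a single bond. C2-C8 drops to a double bond, which stays in the ring with the amide on C2 and the hydrogen on C8. S5-O4 is drawn as a single bond on both sides of the arrow. The formal charges on S5 and O4 are gone in the product. C9 ends up with four different groups, namely its hydrogen, the isopropyl group, S5 and C2, and it is drawn as a stereocentre. The isopropyl group and the dimethylamide group end up on neighbouring ring atoms. Nothing leaves: every atom of the two partners is in the product.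

A bond's progress is the share made of its change in Wiberg bond order from end to end of the path; the energies, electronic, in the gas phase, at B3LYP-D3(BJ)/def2-SVP, count from the complex of the two partners. 14.7 kcal/mol is the barrier, -59.3 kcal/mol the reaction energy. The saddle point in numbers: C9-C2 2.35 Å (bond order 0.28) and O4-C8 1.99 Å (bond order 0.38). 30%: so far, on the mean, the two forming bonds have come at the saddle point; over 405 steps of the class, computed alike, the median is 30%, and the middle eight tenths run from 28% to 31%: this step lies at that median. Up to a reaction energy of -57.5 kcal/mol, their median, these steps make up the more downhill half, with saddle points at a median of 29%; the other half at 30%: in this class the two halves do not part clearly; this step is of the more downhill half. Its class beside two others computed alike, in the order of their median reaction energies; each gives that median and the median of how far the bonds have come at the saddle points: this step's own class, 405 steps: -57.5 kcal/mol, 30%; 342 steps of the kind a [2+2] cycloaddition of a ketene with a carbonyl compound to a beta-lactone: -30.7 kcal/mol, 34%; 143 steps of the kind a [2+2] cycloreversion of a beta-lactone to a ketene and a carbonyl compound: +25.4 kcal/mol, 62%. A basis as small as def2-SVP describes oxidised sulfur poorly. On the same geometries the more reliable ωB97M-V/def2-TZVP gives this step a barrier of 22.6 kcal/mol and a reaction energy of -49.4 kcal/mol. At ωB97M-V/def2-TZVP the median reaction energy for this step's class would be about -50 kcal/mol in place of -57.5 kcal/mol.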